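`CC(C)O/[CH:7]=[CH:8]\[CH2:9][O:4][C:5]#[N:6]>>CC(C)O[C@@H:7]([CH:8]=[CH2:9])[N:6]=[C:5]=[O:4]`

`c1coc(/[CH:7]=[CH:8]\[CH2:9][O:4][C:5]#[N:6])c1>>c1coc([C@@H:7]([N:6]=[C:5]=[O:4])[CH:8]=[CH2:9])c1`

As drawn, from left to right, either reaction is a [3,3]-sigmatropic rearrangement of an allylic cyanate or thiocyanate to an isocyanate or isothiocyanate.

The isopropoxy member and the 2-furyl member share the same reacting chain of six atoms. In each reactant a cyanate group, with N6 triply bonded to C5 and C5 singly bonded to O4, is attached through O4 to the methylene carbon C9, and C9 is bonded to C8, which carries a double bond to C7. In both reactions N6-C7 forms and O4-C9 breaks. In the same step C5-O4 rises to a double bond, N6-C5 changes from a triple to a double bond, C8-C7 drops to a single bond, and C9-C8 rises to a double bond. The one group that is changed sits on C7, an atom that gains a bond. In the isopropoxy member it is an isopropoxy group, attached to C7 through its oxygen atom. In the 2-furyl member it is a 2-furyl group, a five-membered ring with one oxygen atom, attached to C7 through the ring carbon beside that oxygen. Each product is an isocyanate with a terminal alkene: C7 is a stereocentre bearing a hydrogen, the changed group, N6 and C8.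

The barriers are given in electronic energy, all of them at B3LYP-D3(BJ)/def2-SVP; a barrier means, for both members, the height above the reactant at its lowest located minimum; a gap is called only where it is larger than 1.0 kcal/mol; each structure is the one optimised in the gas phase, with the solvent model added by a single-point calculation. The isopropoxy member's barrier stands at 9.3 kcal/mol and the 2-furyl member's at 13.9 kcal/mol in the gas phase, a gap of 4.6 kcal/mol with the isopropoxy member as the lower. In a conductor-like polarizable continuum model of toluene one finds a barrier of 7.5 kcal/mol for the isopropoxy member and of 12.3 kcal/mol for the 2-furyl member: the isopropoxy member has the lower barrier, by 4.8 kcal/mol. The barriers move by -1.8 kcal/mol for the isopropoxy member and by -1.6 kcal/mol for the 2-furyl member between the gas phase and the conductor-like model of toluene; taken as the 2-furyl member's barrier less the isopropoxy member's, the gap is +4.6 kcal/mol in the gas phase and +4.8 kcal/mol in the conductor-like model of toluene, a move of 0.2 kcal/mol. With 206 pairs of 148 reactions of this class counted, the median size of a barrier's move is 0.6 kcal/mol, that of a gap's move 0.4 kcal/mol; 1.1 kcal/mol or less is the move of eight gaps in ten; the order that is called in the gas phase, in 141 pairs, stands in the conductor-like model of toluene in 137, is turned round in none and is too close to call in 4; this pair is among those counted. As for a further pair of this class, the gap in the gas phase carries over to the conductor-like model of toluene as it is, within 1.1 kcal/mol in eight cases of ten; against a gap's 0.4 kcal/mol, a barrier's own median move is 0.6 kcal/mol: more, but not twice as much; how true the continuum model is lies outside these numbers. With 0.2 kcal/mol, the move of this pair's gap lies within the allowance of 1.1 kcal/mol; the isopropoxy member has the lower barrier in the gas phase and in the conductor-like model of toluene alike: the order holds.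

How often such an estimate holds was counted on some computed cases of the class; for further cases it may hold less often.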